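The forecaster reasoned from the drawing alone, and you should read it the same way. Here it is: `C[C:1]#[N+:5][N-:9]c1ccccc1.Cl[C:8]#[CH:7]>>C[c:1]1[n:5][n:9](-c2ccccc2)[cH:7][c:8]1Cl`. As drawn, from left to right, this step is a 1,3-dipolar cycloaddition of a nitrile imine to an alkyne. Partner A is `C[C:1]#[N+:5][N-:9]c1ccccc1`, which bears C1, N5 and N9, and partner B is `[CH:7]#[C:8]Cl`, which bears C7 and C8.

Read the labels with me. C1 carries the methyl group and N9 carries the phenyl ring, with N5 between them. C8 carries the chlorine and C7 carries the hydrogen. Which bonds must form? C1-C8 and N9-C7. The drawn product has a five-membered ring.

What came to the forecaster's mind from this drawing? It reasoned that C1 would carry the larger share of the nucleophilic character. It reasoned that the phenyl ring would draw the negative charge of N9 into itself and make N9 the weaker partner. The forecaster argued that the chlorine would polarize the alkyne and make C8 the more electrophilic end. It expected the C1-C8 contact to be clearly more advanced than the N9-C7 contact.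

How high should the barrier be? The forecaster expected a small gap between the frontier orbitals of the dipole and those of the alkyne. It reasoned that the chlorine would lower the accepting orbital of the alkyne. The methyl group and the phenyl ring should add a mild penalty. The forecaster guessed a figure for the barrier from these points.

And what should the transition state look like? The forecaster reasoned that a strongly exothermic ring closure would reach its transition state with the partners still apart. It concluded that the transition state would be early. The forecaster guessed a length for each forming bond and expected C1-C8 to be the shorter contact.

Now the calculation takes over. Energies are given in electronic energy at ωB97M-V/def2-TZVP//B3LYP-D3(BJ)/def2-SVP in the gas phase and a barrier is counted from the complex of the two partners, unless something else is named. How is the climb shared between the two partners? The 8.6 kcal/mol of electronic energy to distort partner A, the 6.9 kcal/mol of electronic energy to distort partner B and the electronic interaction energy of -11.6 kcal/mol between them add up to the barrier of 3.9 kcal/mol in electronic energy above the separated molecules at B3LYP-D3(BJ)/def2-SVP in the gas phase. The electronic distortion energy of partner B at B3LYP-D3(BJ)/def2-SVP in the gas phase, 6.9 kcal/mol, is smaller than that of partner A, 8.6 kcal/mol. Now take the figure that you came for: the calculation arrives at a barrier that comes to 12.1 kcal/mol in electronic energy above the complex of the two partners at ωB97M-V/def2-TZVP//B3LYP-D3(BJ)/def2-SVP in the gas phase. The blind forecast of 12.0 kcal/mol for the barrier in electronic energy above the complex of the two partners at ωB97M-V/def2-TZVP//B3LYP-D3(BJ)/def2-SVP in the gas phase came out 0.1 kcal/mol too low, which counts as a hit. And the whole step, from one end to the other? Here you meet a reaction energy that comes to -110.1 kcal/mol in electronic energy between the minima at the two ends of the path at ωB97M-V/def2-TZVP//B3LYP-D3(BJ)/def2-SVP in the gas phase.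

Go back to the saddle point itself, which has a single imaginary frequency of 376i cm-1. What moves in that mode? Of the stretching of the two forming bonds in the imaginary mode, C1-C8 makes up 80%. How long are the forming bonds at this point? The optimised structure has C1-C8 measuring 2.33 Å at the transition state. The forecast of 2.20 Å for C1-C8 came out 0.13 Å too short, which counts as a hit. The other forming bond appears with N9-C7 measuring 2.48 Å. The forecast of 2.45 Å for N9-C7 came out 0.03 Å too short, which counts as a hit. Hold both beside the finished ring, with C1-C8 measuring 1.42 Å at the product end of the path and N9-C7 measuring 1.37 Å.

A word on terms before you go on: by bond order is meant the Wiberg bond order in the IAO basis, by charge the IAO charge, at B3LYP-D3(BJ)/def2-SVP. What do the electrons say at the saddle point? You find a C1-C8 bond order of 0.21 at the transition state and an N9-C7 bond order of 0.17. The bond order of C1-C8 at the transition state, 0.21, and that of N9-C7, 0.17, are about the same. C1-C8 and N9-C7 are about equally far along at the transition state. The two bonds are thus closer in progress than the forecaster expected when it put C1-C8 clearly ahead. What about the charge on each partner? Partner A has given up 0.09 e of charge at the transition state, and partner B has taken up 0.09 e of charge at the transition state. Along the path the bonds change in one stage. How far has the step come at the top? The two forming bonds have made 15% of their change in bond order on average at the transition state. On the position of the saddle point along the path: the blind forecast that the transition state would be early holds: this is an early transition state.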